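Let us take this slowly and put both molecules on the board: `C[C:4](N)=[O:1].C=[N:9][CH:6](C)C>>C=[N:9][C:4](C)(N)[O:1][CH:6](C)C`. In the first molecule, C4 carries a methyl group and an amino group and is double-bonded to O1. In the second, N9 is double-bonded to a methylene carbon and single-bonded to C6, and C6 carries two methyl groups and one hydrogen. On the right of the arrow, C4 holds four groups: its methyl group, its amino group, O1 and N9. O1 now carries C6 with its two methyl groups, and N9 keeps its double bond to the methylene carbon.

Now we count what has to change. N9-C4 forms, C6-O1 forms, C6-N9 breaks, and C4-O1 drops to a single bond. That makes two bonds formed and one broken. The atoms O1, C4, N9 and C6 make up a ring of four atoms at the transition state. One note for the board: bond orders are Wiberg bond orders in the IAO basis.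

What would one say from these structures alone? The forecaster pictured two events bundled into one step: the addition of N9 to C4, and the shift of C6 from N9 to O1. It thought the amino group on C4 would dull the carbonyl, but it still expected N9 to add at modest cost. It expected the shift of C6 to be the expensive part. The forecaster reasoned that N9-C4 should develop first. It expected tetrahedral character at C4 and negative charge on O1 to build up, and it reasoned that O1 would then pull C6 away from N9. The forecaster concluded that the transition state should sit late because C6-N9 would break only once N9-C4 was largely formed. It thought the path would have a two-stage character with a single saddle point. The forecaster reasoned that no neighbouring group would ease the passage of C6, and it guessed the barrier from that.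

So we have a few things to ask on our way along the path: where the top lies, how high it is, and in what sequence the bonds move. Unless something else is named, an energy here is an electronic energy at B3LYP-D3(BJ)/def2-SVP in the gas phase, and a barrier is counted from the complex of the two partners. Three distances in the ring are the ones to keep our eyes on: N9-C4, C6-O1 and C6-N9. On the way up we find that at 25% of the stretch of the path in which the bonds change the electronic energy at B3LYP-D3(BJ)/def2-SVP in the gas phase is 39.9 kcal/mol above the complex of the two partners, with N9-C4 at 1.80 Å (bond order 0.46), C6-O1 at 2.55 Å (0.01), C6-N9 at 1.53 Å (0.94).

Where is the top of the climb? The transition state comes at 66% of the stretch of the path in which the bonds change. The blind forecast that the transition state would be late holds: judged by how far the bond changes have come, the transition state is late.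

How high is that top? The saddle point carries a barrier in electronic energy above the complex of the two partners at B3LYP-D3(BJ)/def2-SVP in the gas phase that comes to 79.3 kcal/mol. Next to it we write a barrier in electronic energy above the complex of the two partners at ωB97M-V/def2-TZVP//B3LYP-D3(BJ)/def2-SVP in the gas phase that comes to 81.6 kcal/mol. On that height, the blind forecast of 52.0 kcal/mol for the barrier in electronic energy above the complex of the two partners at B3LYP-D3(BJ)/def2-SVP in the gas phase was 27.3 kcal/mol too low.

Now the sequence of the bonds, which we can write down as a short column on the board. N9-C4 reaches half of its change at 27% of the stretch of the path in which the bonds change, and C6-O1 reaches half of its change at 74% of that stretch. The blind forecast that N9-C4 would change before C6-O1 along the path holds: along the path C6-O1 lags behind N9-C4. Turning to the bond that breaks, C6-N9 reaches half of its change at 61% of the stretch of the path in which the bonds change, and along the path C6-N9 lags behind N9-C4.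

How many stages does the path run in? The blind forecast that the path would run in two stages does not hold: the path has a single stage.

Then we look at the ring once more, with the same three distances in view: at 100% of the stretch of the path in which the bonds change the electronic energy at B3LYP-D3(BJ)/def2-SVP in the gas phase is 41.2 kcal/mol above the complex of the two partners, with N9-C4 at 1.45 Å (bond order 0.95), C6-O1 at 1.66 Å (0.82), C6-N9 at 2.42 Å (0.03). At 100% of that stretch the path is not yet at its end: the energy there lies 26.5 kcal/mol above the minimum at the product end of the path. The calculation gives a reaction energy in electronic energy between the minima at the two ends of the path at B3LYP-D3(BJ)/def2-SVP in the gas phase that comes to 14.7 kcal/mol.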